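The forecaster thought first of a ring contraction when it saw `C=[C:3]1N[CH:6]=[CH:8][C:7]1=O` next to `C=[C:3]1N[CH:6]1[CH:8]=[C:7]=O`. The drawn structures say this much. The reactant is a five-membered ring that holds a nitrogen, a ring carbonyl at C7 and a methylene group outside the ring at C3. In the product, C3, the nitrogen and C6 make a three-membered ring, and C8 and C7 hang from C6 as a side chain with two cumulated double bonds. Between the two drawings C3-C6 forms and C7-C3 breaks. C6-C8 drops to a single bond, and C7-C8 rises to a double bond. The four reacting carbons C3, C6, C8 and C7 make up a ring of four atoms at the saddle point.

The forecaster reasoned that the nitrogen and the methylene group next to C3 could steady some negative charge on that carbon. It reasoned that the carbonyl at C7 could take up the electrons of the breaking bond. The forecaster judged that these two effects would soften a polar transition state. Against this, the forecaster argued that the product would sit high in energy, with its small ring and its cumulated side chain in place of a conjugated five-membered ring. The forecaster therefore expected a transition state that would look like the product. The new bond was expected to be fairly short there, and the old bond was expected to be stretched a good deal. For the barrier, the forecaster reasoned that a four-centre carbon shift with loss of conjugation should cost a lot of energy.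

The energies are electronic energies at B3LYP-D3/TZVP in the gas phase, each side as the set optimised it: the energies and the saddle point come from the RGD1 data set, which assigned the saddle point to this reaction with a trained classifier and reports no path followed from it at a DFT level. Ours are the bond orders (Wiberg, IAO basis) and the IAO charges, at B3LYP-D3(BJ)/def2-SVP on the set's geometries.

At the saddle point the calculation gives 1.73 Å for C3-C6 and 2.02 Å for C7-C3 at the transition state. The bond orders that go with these distances are a C3-C6 bond order of 0.57 and a C7-C3 bond order of 0.38. On how far each of the two has changed: C3-C6 has made 58% of its change in bond order, and C7-C3 has made 61% of its change in bond order. The two bonds that only shift in order show a C7-C8 bond order of 1.44 and a C6-C8 bond order of 1.21. The calculation also gives a synchronicity of 0.98 at the transition state. On the question of polarity, the charges show C3 with a charge of 0.02 e at the transition state, C7 with a charge of 0.39 e and C6 with a charge of 0.09 e.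

Now the energies. The calculation gives a barrier of 91.2 kcal/mol above the reactant. For the step as a whole it gives a reaction energy of 49.1 kcal/mol. For the way back it gives a reverse barrier above the product that comes to 42.1 kcal/mol.

That leaves the verdicts, item by item. On the forming bond: the blind forecast of 1.95 Å for C3-C6 at the transition state is 0.22 Å longer than the calculated value. On the breaking bond: the forecast of 2.20 Å for C7-C3 is 0.18 Å longer than the calculated value. On the position of the saddle point: the blind forecast that the transition state would be late does not hold: the transition state is central. On the height of the climb: the blind forecast of 52.0 kcal/mol for the barrier lies 39.2 kcal/mol under the calculated value.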